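Start with what you can read off the drawing, the groups that sit on and next to the reacting atoms: `C=[C:2]([CH:6]=[C:3](C)C)[NH:9]N>>C=[C:2]1[CH-:6][C:3](C)(C)[N@@H+:9]1N`. The class of this step gathers steps that start from one molecule, drawn from a public data set and recomputed alike, in each of which, as here, a carbon-nitrogen bond forms and a carbon-carbon double bond becomes a single bond. For the class it counts which bonds change and which of them share an atom, nothing else in the molecule; no member has more than 10 non-hydrogen atoms.

What do you see on the left? You see an open-chain diene that carries a hydrazine group. C2 bears a terminal methylene group through a double bond, and it also holds N9, the inner nitrogen of the hydrazine group. N9 has one hydrogen and is bonded to the outer nitrogen, an unsubstituted amino group. Next to C2 stands C6, a carbon with one hydrogen, joined to C3 by a double bond. And C3? It carries two methyl groups and no hydrogen. Along the chain, C2 and C6 lie between N9 and C3.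

Which bonds change? N9-C3 forms, and C3-C6 drops to a single bond. What do you get on the right? You get a four-membered ring made of N9, C2, C6 and C3, with the methylene group outside it on C2. N9 now bears a formal positive charge, and C6 bears a formal negative charge.

The geometries come from B3LYP-D3(BJ)/def2-SVP; the barriers, electronic energies in the gas phase, count from the minimum at the reactant end of the path. This step's barrier is 64.0 kcal/mol at M06-2X/def2-TZVP and 62.4 kcal/mol at ωB97M-V/def2-TZVP: it moves by -1.6 kcal/mol. The 96 steps of its class computed alike show -1.2 kcal/mol in the median for that change, eight of ten between -2.0 kcal/mol and 0.0 kcal/mol: this step lies inside that span. For a next step of this class computed alike, add the class's median to its barrier at M06-2X/def2-TZVP and allow 1.2 kcal/mol either way for the barrier at ωB97M-V/def2-TZVP: of the steps counted, eight of ten or more bear that out. This step's own barriers, 64.0 kcal/mol at M06-2X/def2-TZVP and 62.4 kcal/mol at ωB97M-V/def2-TZVP, differ by 1.6 kcal/mol; with the median added the sum reads 62.8 kcal/mol and misses by 0.4 kcal/mol: within the allowance. This step belongs to the 96 steps counted.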